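Start at the reactant end of the path, with the two molecules exactly as drawn and every bond where the drawing puts it. The reaction on the page is `[CH:5]#[N+:9][NH-:3].COc1cccc([C:6]#[C:7]C)c1>>COc1cccc(-[c:6]2[nH:3][n:9][cH:5][c:7]2C)c1`. The step drawn here, read from left to right, is a 1,3-dipolar cycloaddition of a nitrile imine to an alkyne.

I read the left side the way I read a reagent label, atom by atom. The three-atom partner is a chain: C5 carries one hydrogen and is triple-bonded to N9, N9 carries a formal plus charge, and N3 carries one hydrogen and a formal minus charge. The other partner is a benzene ring with a methoxy group on it, and the alkyne sits on the ring position meta to that group. C6 is the alkyne carbon joined to the benzene ring, and C7 is the alkyne carbon that carries the methyl group.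

Now the right side. The drawing closes a new ring of five atoms: N3, N9, C5, C7 and C6. For that, two bonds must form, C5-C7 and N3-C6, one at each end of the chain. The methyl group stays on C7, the benzene ring stays on C6, and C5 and N3 each keep their hydrogen. N9 and N3 stay joined, and so do C5 and N9, and C7 and C6, all three pairs as members of the new ring. The drawing settles which atoms end up joined to which, and it leaves the energies open.

Two conventions for the numbers. The setting, unless another is named: electronic energy, B3LYP-D3(BJ)/def2-SVP, the gas phase, with a barrier measured from the complex of the two partners. Charges are IAO charges and bond orders are Wiberg bond orders in the IAO basis.

Where does the transition state lie? The transition state is reached at 20% of the stretch of the path in which the bonds change. The atoms to look at are C5 and C7, and N3 and C6: 20% into the stretch of the path in which the bonds change, the electronic energy at B3LYP-D3(BJ)/def2-SVP in the gas phase stands at 15.3 kcal/mol above the complex of the two partners; C5-C7 is 2.31 Å long (bond order 0.24), N3-C6 is 2.47 Å long (0.17).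

How high is the climb? The calculation gives a barrier that comes to 15.3 kcal/mol above the complex of the two partners, in electronic energy at B3LYP-D3(BJ)/def2-SVP in the gas phase; beside it stands a barrier that comes to 16.2 kcal/mol above the complex of the two partners, in electronic energy at ωB97M-V/def2-TZVP//B3LYP-D3(BJ)/def2-SVP in the gas phase.

How far have the two forming bonds come at the transition state? Early or late is judged here by the bond orders: on average the two forming bonds have come 16% of their way at the transition state (early under 40%, late over 60%), which makes it early; the place on the way, in per cent of the stretch, is a second measure.

Stay with the same four atoms, C5, C7, N3 and C6, at a second point on the path: 74% into the stretch of the path in which the bonds change, the electronic energy at B3LYP-D3(BJ)/def2-SVP in the gas phase stands at 44.2 kcal/mol below the complex of the two partners; C5-C7 is 1.53 Å long (bond order 1.08), N3-C6 is 1.87 Å long (0.84).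

At 74% of that stretch the path is not yet at its end: the energy there lies 54.8 kcal/mol above the minimum at the product end of the path. The computed step carries a reaction energy of -99.0 kcal/mol between the minima at the two ends of the path, in electronic energy at B3LYP-D3(BJ)/def2-SVP in the gas phase.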